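Student: How close can somebody come to this step from the structures alone, before any calculation?

Tutor: Begin with what the forecaster could see, and what not. It saw the drawn structures, the bonds that change, the level, the medium and the question; it saw no number from the calculation. Let us stand where it stood and read the step as drawn: `C[C:3]1=[N+:1]([O-:7])CCC1.CO[C:4]#[C:9]C>>CO[C:4]1=[C:9](C)[C@:3]2(C)CCC[N:1]2[O:7]1`.

As drawn, from left to right, this step is a 1,3-dipolar cycloaddition of a nitrone to an alkyne.

Partner A is `C[C:3]1=[N+:1]([O-:7])CCC1`, which bears N1, C3 and O7, and partner B is `C[C:9]#[C:4]OC`, which bears C4 and C9.

Now read the drawing atom by atom. In partner A, N1 carries O7 and is double-bonded to C3; N1 bears the formal positive charge and O7 the negative one. C3 carries a methyl group, and C3 and N1 both belong to a ring of five atoms. In partner B, C4 and C9 are joined by the triple bond; C4 carries the methoxy group and C9 a methyl group. Two bonds form, C3-C9 and O7-C4, and they close a second ring of five atoms made up of C3, C9, C4, O7 and N1. C3-N1 drops to a single bond, C4-C9 drops to a double bond, and C3 and N1 end up shared by both rings.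

The forecaster reasoned that the methoxy group on C4 would make C9 the nucleophilic end of the triple bond and C4 the electron-poor end. It reasoned that C3 would be the electrophilic end of the dipole and O7 the nucleophilic one. The forecaster expected C9 to reach toward C3 sooner than O7 reached C4. The forecaster guessed a separate length for each of the two forming bonds at the transition state.

The forecaster argued that the cyclic nitrone would be locked in a reactive geometry and that an electron-rich alkyne would pair well with it. It argued that the substituted carbons C3 and C9 would cost something, and that bending the alkyne would cost a little more. The forecaster judged these gains and costs together and named a figure for the barrier from the separated molecules. It reasoned that a strongly exothermic ring closure should bring the transition state early on the path, with both partners still close to their own geometries.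

Now to the calculation, one item at a time. The path runs in one stage. The setting, unless another is named: electronic energy, PBE0-D3(BJ)/def2-TZVP//B3LYP-D3(BJ)/def2-SVP, the gas phase, with a barrier measured from the separated molecules.

Take the separated partners: the gap from the HOMO of partner B to the LUMO of partner A at B3LYP-D3(BJ)/def2-SVP, 5.9 eV, is smaller than the gap from the HOMO of partner A to the LUMO of partner B at B3LYP-D3(BJ)/def2-SVP, 7.0 eV. For the step from end to end, the calculation gives a -53.9 kcal/mol reaction energy between the separate, relaxed molecules of the two sides, in electronic energy at PBE0-D3(BJ)/def2-TZVP//B3LYP-D3(BJ)/def2-SVP in the gas phase. The climb to the saddle point stands at a 12.8 kcal/mol barrier above the separated molecules, in electronic energy at PBE0-D3(BJ)/def2-TZVP//B3LYP-D3(BJ)/def2-SVP in the gas phase. The blind forecast of 17.0 kcal/mol for the barrier in electronic energy above the separated molecules at PBE0-D3(BJ)/def2-TZVP//B3LYP-D3(BJ)/def2-SVP in the gas phase proved 4.2 kcal/mol too high.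

Next, the geometry of that saddle point. For the carbon-carbon contact, the optimised structure has C3-C9 at 2.24 Å at the transition state. The forecast of 2.15 Å for C3-C9 proved 0.09 Å too short, which counts as a hit. The carbon-oxygen contact comes next, with O7-C4 at 2.16 Å. The forecast of 2.55 Å for O7-C4 proved 0.39 Å too long. The finished ring has C3-C9 at 1.51 Å at the product end of the path and O7-C4 at 1.36 Å.

One question remains: how far have the bonds come at the saddle point? Charges are IAO charges and bond orders are Wiberg bond orders in the IAO basis, at B3LYP-D3(BJ)/def2-SVP. Among the bonds that the partners bring with them, the calculation has a bond order of 1.34 for C3-N1 at the transition state, a bond order of 2.33 for C9-C4 and a bond order of 1.20 for N1-O7. For the two new bonds, the bond order of C3-C9 at the transition state, 0.30, and that of O7-C4, 0.27, are about the same. C3-C9 stands at 31% of its change in bond order at the transition state, and O7-C4 stands at 26% of its change in bond order. On average the two forming bonds stand at 29% of their change in bond order, and the structure has a synchronicity of 0.92 at the transition state. The blind forecast that the transition state would be early holds: the saddle point is early.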